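`CCC(=O)[C:9]1=[CH:1][CH:7]=[CH:8][C@@:4]1(C)[CH:2]=O`

The five-membered ring of the reactant holds one saturated carbon, C4, which carries a methyl group and the formyl carbon C2. One ring neighbour of C4 is C9, which bears a propanoyl group and stands in a double bond to C1. The other ring neighbour is C8, which stands in a double bond to C7, and C1 and C7 are joined by a single bond. The reaction as drawn is `CCC(=O)[C:9]1=[CH:1][CH:7]=[CH:8][C@@:4]1(C)[CH:2]=O>>CCC(=O)[C@:9]1([CH:2]=O)[CH:1]=[CH:7][CH:8]=[C:4]1C`. C2-C9 forms and C2-C4 breaks. On the right-hand side, C9 carries both carbonyl groups, while C4 keeps the methyl group. C4-C8 rises to a double bond, and C1-C7 rises to a double bond. C9-C1 drops to a single bond, and C7-C8 drops to a single bond. As drawn, from left to right, this step is a [1,5]-sigmatropic shift of an acyl group around a cyclopentadiene ring.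

From these structures the forecaster reasoned that C2 would leave C4 and settle on C9 in one continuous event. It expected C2-C4 and C2-C9 to change together, in one stage and through one transition state. The forecaster judged that the formyl carbon would be a very good migrating group because its carbonyl pi system could overlap with the ring pi system. A barrier well below that of an alkyl shift should result. The forecaster concluded that the transition state would be central, with C2 roughly equidistant from C4 and C9.

For all that comes next, the level is B3LYP-D3(BJ)/def2-SVP in the gas phase and the energies are given in electronic energy, unless something else is named; a barrier is counted from the minimum at the reactant end of the path. Here by bond order is meant the Wiberg bond order in the IAO basis, by charge the IAO charge. The atom to watch is C2, with its distances to C9 and C4. At 25% of the stretch of the path in which the bonds change the electronic energy at B3LYP-D3(BJ)/def2-SVP in the gas phase is 6.8 kcal/mol above the minimum at the reactant end of the path, with C2-C9 at 2.19 Å (bond order 0.11), C2-C4 at 1.62 Å (0.80).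

Where does the transition state lie? The transition state comes at 54% of the stretch of the path in which the bonds change. The blind forecast that the transition state would be central holds: the two forming and breaking bonds have made 53% of their change in bond order at the transition state, on average: by that measure (under 40% early, over 60% late) it is central; where it lies on the way, in per cent of the stretch, is another measure. As for the course of the path, the blind forecast that the path would run in one stage holds: along the path the bonds change in one stage.

Do C2-C9 and C2-C4 change together or one after the other? The forecast that the two bonds would change together along the path is left without a verdict here.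

How high is the barrier? The calculation gives a barrier of 16.3 kcal/mol in electronic energy above the minimum at the reactant end of the path at ωB97M-V/def2-TZVP//B3LYP-D3(BJ)/def2-SVP in the gas phase. The path itself shows a barrier of 16.0 kcal/mol in electronic energy above the minimum at the reactant end of the path at B3LYP-D3(BJ)/def2-SVP in the gas phase. The blind forecast of 23.0 kcal/mol for the barrier in electronic energy above the minimum at the reactant end of the path at B3LYP-D3(BJ)/def2-SVP in the gas phase came out 7.0 kcal/mol too high.

Past the transition state, C2 is again the atom to look at. At 99% of the stretch of the path in which the bonds change the electronic energy at B3LYP-D3(BJ)/def2-SVP in the gas phase is 6.5 kcal/mol above the minimum at the reactant end of the path, with C2-C9 at 1.58 Å (bond order 0.84), C2-C4 at 2.27 Å (0.08). The point at 99% of that stretch is not the path's end: its energy stands 2.4 kcal/mol above the minimum at the product end of the path. The step has a reaction energy of 4.1 kcal/mol in electronic energy between the minima at the two ends of the path at B3LYP-D3(BJ)/def2-SVP in the gas phase.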